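`C[C:8]1=[C:1](F)[CH2:7][S:5](=O)(=O)[CH2:6]1`

What does exchanging the fluoro group on C1 of `C[C:8]1=[C:1](F)[CH2:7][S:5](=O)(=O)[CH2:6]1` for the 2-fluorophenyl group of `C[C:8]1=[C:1](c2ccccc2F)[CH2:7][S:5](=O)(=O)[CH2:6]1` do to the loss of sulfur dioxide? In both members S5 sits in the ring between two methylene carbons, C6 and C7, and C1 and C8 share the ring double bond. C8 carries a methyl group in both members, and C1 carries the group that varies. C7 is bonded to C1, and C6 is bonded to C8. In the reaction C7-S5 and C6-S5 break, C7-C1 and C8-C6 each rise to a double bond, and C1-C8 drops to a single bond. The varied group thus stands directly on a reacting atom, next to C7 and C8.

The forecaster reasoned that the 2-fluorophenyl ring would extend the delocalization over C6, C7, C1 and C8 at the transition state. It also expected that ring to stabilize the partly formed C7-C1 bond. The fluoro group was expected to conjugate less well, and its inductive withdrawal from C1 should leave that member with the higher barrier. The forecaster concluded that the 2-fluorophenyl member would have the lower barrier, and it guessed a definite gap between the two members.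

Barriers are counted from the reactant at its lowest located minimum; unless something else is named they are given in electronic energy, in the gas phase, at ωB97M-V/def2-TZVP//B3LYP-D3(BJ)/def2-SVP. The blind forecast that the 2-fluorophenyl member would have the lower barrier does not hold: the barrier in electronic energy above the reactant at its lowest located minimum at ωB97M-V/def2-TZVP//B3LYP-D3(BJ)/def2-SVP in the gas phase for the 2-fluorophenyl member, 35.2 kcal/mol, is higher than that for the fluoro member, 33.9 kcal/mol. On the size of the gap, the blind forecast of 2.0 kcal/mol for the gap by which the 2-fluorophenyl member would lie below the other, both barriers taken in electronic energy above the reactant at its lowest located minimum at ωB97M-V/def2-TZVP//B3LYP-D3(BJ)/def2-SVP in the gas phase, came out 3.3 kcal/mol too large. In the calculation, the barrier in electronic energy above the reactant at its lowest located minimum at ωB97M-V/def2-TZVP//B3LYP-D3(BJ)/def2-SVP in the gas phase of the 2-fluorophenyl member lies 1.3 kcal/mol above that of the fluoro member.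

Now the two transition states. Charges are IAO charges and bond orders are Wiberg bond orders in the IAO basis, at B3LYP-D3(BJ)/def2-SVP. The bond to ask about now is C7-S5, at the carbon bonded to C1. In the optimised structures, C7-S5 at the transition state of the fluoro member, 2.22 Å, is longer than that bond at the transition state of the 2-fluorophenyl member, 2.15 Å. Then comes C6-S5, at the carbon bonded to C8. Here C6-S5 at the transition state of the fluoro member, 2.35 Å, is shorter than that bond at the transition state of the 2-fluorophenyl member, 2.44 Å. Each member also has its own two sulfur distances to set beside each other. C7-S5 at the transition state of the fluoro member, 2.22 Å, is shorter than C6-S5, 2.35 Å, and C7-S5 at the transition state of the 2-fluorophenyl member, 2.15 Å, is shorter than C6-S5, 2.44 Å. The transition state is central in both members. On the carbon bonded to C1, the charge on C7 at the transition state of the fluoro member, -0.39 e, is more negative than that at the transition state of the 2-fluorophenyl member, -0.35 e. The two members are about the same in the charge on C6 and the charge on S5, all at the transition state.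

At the end of the step, the reaction energy in electronic energy between the separate, relaxed molecules of the two sides at ωB97M-V/def2-TZVP//B3LYP-D3(BJ)/def2-SVP in the gas phase for the 2-fluorophenyl member, 20.1 kcal/mol, is higher than that for the fluoro member, 15.1 kcal/mol. The method of the geometries gives a second reading of the two barriers, and the barrier in electronic energy above the reactant at its lowest located minimum at B3LYP-D3(BJ)/def2-SVP in the gas phase for the fluoro member, 20.0 kcal/mol, and that for the 2-fluorophenyl member, 20.3 kcal/mol, are about the same.

How does the C7-S5 distance at the transition state go with the barrier in this pair?

In this pair the lower barrier in electronic energy above the reactant at its lowest located minimum at ωB97M-V/def2-TZVP//B3LYP-D3(BJ)/def2-SVP in the gas phase goes with the longer C7-S5 distance at the transition state.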